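On the board stands `Cl/[C:4](=[CH:3]\CCCC[CH:6]=[CH2:1])[CH:7]=[CH2:2]>>Cl[C:4]1=[CH:7][CH2:2][CH2:1][C@H:6]2CCCC[C@@H:3]21`, and the bonds we have to make are C3-C6 and C2-C1. No bond has to break outright. C3-C4 drops to a single bond. C7-C2 drops to a single bond. C6-C1 drops to a single bond. C4-C7 rises to a double bond, and the chlorine stays on C4. The step drawn here, read from left to right, is an intramolecular Diels-Alder reaction. Four methylene groups tie C3 to C6, so C3-C6 closes a second six-membered ring beside the new ring of C1, C2, C7, C4, C3 and C6.

The saddle point in hand is trans. It and the minima on both sides come from optimisation at B3LYP-D3(BJ)/def2-SVP in the gas phase, and each other level here is a single point on those structures. So we have three questions. How high is the barrier at each level? What reaction energy does each level give? And how far does each barrier stand from the reference?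

Before we write any energy, we fix the convention: unless the sentence names something else, read every energy as electronic energy at B3LYP-D3(BJ)/def2-SVP in the gas phase and every barrier as measured from the reactant at its lowest located minimum. We start with the reference, where the step faces a barrier that comes to 24.5 kcal/mol above the reactant at its lowest located minimum, in electronic energy at B3LYP-D3(BJ)/def2-SVP in the gas phase. Our second entry is a barrier that comes to 23.5 kcal/mol above the reactant at its lowest located minimum, in electronic energy at B3LYP-D3(BJ)/6-31G(d)//B3LYP-D3(BJ)/def2-SVP in the gas phase. We then write down a barrier that comes to 27.8 kcal/mol above the reactant at its lowest located minimum, in electronic energy at M06-2X/6-311+G(d,p)//B3LYP-D3(BJ)/def2-SVP in the gas phase. Under it goes a barrier that comes to 29.0 kcal/mol above the reactant at its lowest located minimum, in electronic energy at M06-2X/def2-TZVP//B3LYP-D3(BJ)/def2-SVP in the gas phase. The third name on our list brings a barrier that comes to 22.4 kcal/mol above the reactant at its lowest located minimum, in electronic energy at PBE0-D3(BJ)/def2-SVP//B3LYP-D3(BJ)/def2-SVP in the gas phase. That row closes with a barrier that comes to 24.0 kcal/mol above the reactant at its lowest located minimum, in electronic energy at PBE0-D3(BJ)/def2-TZVP//B3LYP-D3(BJ)/def2-SVP in the gas phase.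

Now we look at the product end of the path, with the levels in that order. The reference entry is a reaction energy of -42.2 kcal/mol between the reactant and the product, each at its lowest located minimum, in electronic energy at B3LYP-D3(BJ)/def2-SVP in the gas phase. Beside it we put a reaction energy of -43.0 kcal/mol between the reactant and the product, each at its lowest located minimum, in electronic energy at B3LYP-D3(BJ)/6-31G(d)//B3LYP-D3(BJ)/def2-SVP in the gas phase. Our list continues with a reaction energy of -43.6 kcal/mol between the reactant and the product, each at its lowest located minimum, in electronic energy at M06-2X/6-311+G(d,p)//B3LYP-D3(BJ)/def2-SVP in the gas phase. Then we add a reaction energy of -42.0 kcal/mol between the reactant and the product, each at its lowest located minimum, in electronic energy at M06-2X/def2-TZVP//B3LYP-D3(BJ)/def2-SVP in the gas phase. The calculation also gives a reaction energy of -52.5 kcal/mol between the reactant and the product, each at its lowest located minimum, in electronic energy at PBE0-D3(BJ)/def2-SVP//B3LYP-D3(BJ)/def2-SVP in the gas phase. We finish this row with a reaction energy of -47.5 kcal/mol between the reactant and the product, each at its lowest located minimum, in electronic energy at PBE0-D3(BJ)/def2-TZVP//B3LYP-D3(BJ)/def2-SVP in the gas phase.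

Back at the barriers, we set each entry against the reference. Starting from the top of our list, with B3LYP-D3(BJ)/def2-SVP as the reference, B3LYP-D3(BJ)/6-31G(d)//B3LYP-D3(BJ)/def2-SVP moves the barrier, counted from the reactant at its lowest located minimum, by no more than 1.0 kcal/mol, in electronic energy in the gas phase: the two values count as about the same. Next on the board, with B3LYP-D3(BJ)/def2-SVP as the reference, M06-2X/6-311+G(d,p)//B3LYP-D3(BJ)/def2-SVP gives a barrier, counted from the reactant at its lowest located minimum, that is 3.3 kcal/mol higher, in electronic energy in the gas phase. For the entry beneath it, with B3LYP-D3(BJ)/def2-SVP as the reference, M06-2X/def2-TZVP//B3LYP-D3(BJ)/def2-SVP gives a barrier, counted from the reactant at its lowest located minimum, that is 4.5 kcal/mol higher, in electronic energy in the gas phase. Turning to the third name, with B3LYP-D3(BJ)/def2-SVP as the reference, PBE0-D3(BJ)/def2-SVP//B3LYP-D3(BJ)/def2-SVP gives a barrier, counted from the reactant at its lowest located minimum, that is 2.1 kcal/mol lower, in electronic energy in the gas phase. And for our closing entry, with B3LYP-D3(BJ)/def2-SVP as the reference, PBE0-D3(BJ)/def2-TZVP//B3LYP-D3(BJ)/def2-SVP moves the barrier, counted from the reactant at its lowest located minimum, by no more than 0.5 kcal/mol, in electronic energy in the gas phase: the two values count as about the same.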